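Here is the problem we put on the board: `C=[C:3](C)[N:5](C)/[N:7]=N/N>>C=[C:3](C)[N:7](N=[NH2+])[N-:5]C`. How high is the barrier of this step, and which of the two changing bonds is further along at the transition state? The convention for the answer is this: unless something else is named, an energy here is an electronic energy at B3LYP-D3/TZVP in the gas phase, and a barrier is counted from the reactant as the data set optimised it on its own. The RGD1 data set reports no path followed from this saddle point at a DFT level; it assigned the saddle point to this reaction with a trained classifier; the energies, at B3LYP-D3/TZVP, are the set's own, and the bond orders and charges are ours, at B3LYP-D3(BJ)/def2-SVP on the set's geometries.

We read the reactant `C=[C:3](C)[N:5](C)/[N:7]=N/N` as it is drawn. C3 is the inner carbon of an isopropenyl group; it carries a methylene end, a methyl group and the nitrogen N5. N5 carries a methyl group of its own and is bonded to N7, and N7 opens a chain of three nitrogens that closes with an amino group.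

Now the product `C=[C:3](C)[N:7](N=[NH2+])[N-:5]C`. The isopropenyl carbon C3 sits on N7, and N5 keeps only its methyl group and its bond to N7, with a formal negative charge. The formal positive charge stands on the terminal nitrogen of the chain. So the carbon group changes its place between two neighbouring nitrogens: C3-N7 forms, N5-C3 breaks, and the bond between N5 and N7 is drawn single on both sides.

What kind of transition state does that ask for? C3, N5 and N7 are the only atoms that gain or lose a bonding partner, and with N5 bonded to N7 they make a ring of three atoms at the saddle point.

Where does C3 stand between its two nitrogens in that ring? The geometry of the calculation has lengths of 1.57 Å for C3-N7 and 1.75 Å for N5-C3 at the transition state.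

How far has each bond changed there? For what these words mean: the bond orders are of Wiberg's kind, in the IAO basis and the charges are IAO charges, at B3LYP-D3(BJ)/def2-SVP on the data set's geometries. The calculation finds a C3-N7 bond order of 0.69 at the transition state and an N5-C3 bond order of 0.52. Counted as shares of each bond's own change, C3-N7 has made 76% of its change in bond order, and N5-C3 has made 51% of its change in bond order. That gives us the second part of the question: at the transition state, C3-N7 is further along than N5-C3.

How high is the climb to this three-membered ring? The calculation gives a barrier in electronic energy at B3LYP-D3/TZVP in the gas phase (above the reactant as the data set optimised it on its own) that comes to 65.4 kcal/mol.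

And where does the product, with its two formal charges, stand against the reactant? For this the calculation gives a 24.7 kcal/mol reaction energy in electronic energy at B3LYP-D3/TZVP in the gas phase (between the molecules of the two sides, each as the data set optimised it on its own).

For the way back, what the calculation gives is a 40.7 kcal/mol reverse barrier in electronic energy at B3LYP-D3/TZVP in the gas phase (above the product as the data set optimised it on its own).

In short: a barrier of 65.4 kcal/mol in electronic energy at B3LYP-D3/TZVP in the gas phase (above the reactant as the data set optimised it on its own); C3-N7 further along than N5-C3 at the transition state.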